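`C[C:8](C)=[NH:1].N/[CH:9]=[CH:4]\N`

C8-C9 has to form, N1-C4 has to form, C4-C9 drops to a single bond and C8-N1 drops to a single bond, all in this reaction: `C[C:8](C)=[NH:1].N/[CH:9]=[CH:4]\N>>C[C:8]1(C)[NH:1][CH:4](N)[CH:9]1N`. A class here gathers steps in which the same bonds change; in this step a carbon-carbon bond forms, a carbon-nitrogen bond forms, a carbon-carbon double bond becomes a single bond and a carbon-nitrogen double bond becomes a single bond; its fellow members are steps that start from two molecules, from a public data set, recomputed here. In the steps of one class the same bonds change and the same ones share an atom; the members have at most 10 non-hydrogen atoms. The step joins two molecules, each open-chain and uncharged as drawn. One is `C[C:8](C)=[NH:1]`, the imine of acetone. Its carbon C8 carries two methyl groups and the double bond to N1, and N1 carries one hydrogen. The other is `N/[CH:9]=[CH:4]\N`, a two-carbon alkene with an amino group on each end. C4 and C9 are those two alkene carbons, each with one amino group and one hydrogen, and the two amino groups stand cis across the double bond. Each new bond links an atom of the imine to an atom of the alkene: carbon to carbon at C8 and C9, nitrogen to carbon at N1 and C4. At the saddle point the reacting atoms C8, N1, C4 and C9 form a ring of four atoms. What is new in `C[C:8]1(C)[NH:1][CH:4](N)[CH:9]1N` is a four-membered ring with N1 as its one nitrogen: C8 now bears two ring bonds beside its methyl groups, N1 two ring bonds beside its hydrogen, and C4 and C9 each an amino group, a hydrogen and two ring bonds. One level throughout, B3LYP-D3(BJ)/def2-SVP, geometries and harmonic frequencies included; 298.15 K, ideal gases at 1 atm each; in this class two molecules meet at the saddle point; each barrier is taken from the separated molecules. A Gibbs free energy of activation adds to the electronic barrier the changes in zero-point energy, thermal enthalpy and, times minus the temperature, entropy. This step's barrier: 49.1 kcal/mol in electronic energy, 63.5 kcal/mol in free energy; the correction is +14.4 kcal/mol. Taken alone the entropy term amounts to +14.6 kcal/mol; joining two freely moving molecules into one unit at the saddle point trades translation and rotation for vibration. In the 82 steps counted for this class the median correction is +13.4 kcal/mol, four in five from +12.1 kcal/mol to +14.4 kcal/mol; this step's correction lies at the upper end of that range. The rule to carry over: electronic barrier plus 13.4 kcal/mol gives the barrier in free energy, within 1.3 kcal/mol for at least four in five counted steps. 49.1 kcal/mol plus 13.4 kcal/mol makes 62.5 kcal/mol; computed: 63.5 kcal/mol; the gap, 1.0 kcal/mol, lies inside the margin.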